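`COC(=O)c1ccc([CH2:9][CH2:3][O:6][CH:2]=[O:8])cc1`

A: C9 is a benzylic carbon: it carries an aryl ring with a methyl ester para to it. C3, next to it, carries O6, the alkoxy oxygen of a formate group. The step as drawn: `COC(=O)c1ccc([CH2:9][CH2:3][O:6][CH:2]=[O:8])cc1>>COC(=O)c1ccc([CH:9]=[CH2:3])cc1.[O:6]=[CH:2][OH:8]`.

B: Which bonds have to change?

A: H9-C9 breaks, C3-O6 breaks and H9-O8 forms. C9-C3 rises to a double bond, O6-C2 rises to a double bond and C2-O8 drops to a single bond. The reacting atoms form a ring of six atoms at the transition state.

The step drawn here, read from left to right, is an ester pyrolysis (syn elimination of an acid from a carboxylic or carbonic ester).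

B: What would one expect from the structures alone?

A: The forecaster reasoned that the benzylic position should stabilise a polarised transition state. It expected the para ester group to offset part of that help, but this is probably mistaken: C9 is the carbon that gives up a proton, so a para acceptor should, if anything, add to the help. It expected a barrier below that of a purely aliphatic formate. The forecaster thought that trading a carbon-oxygen and a carbon-hydrogen bond for a carbon-carbon pi bond and an oxygen-hydrogen bond would be slightly uphill. It expected conjugation of the new alkene with the ring to help.

B: How high is the saddle point?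

A: One convention comes first: energies are given in electronic energy at ωB97M-V/def2-TZVP//B3LYP-D3(BJ)/def2-SVP in the gas phase, unless something else is named, and a barrier is counted from the reactant at its lowest located minimum. The calculation finds a 49.8 kcal/mol barrier in electronic energy above the reactant at its lowest located minimum at ωB97M-V/def2-TZVP//B3LYP-D3(BJ)/def2-SVP in the gas phase. The blind forecast of 44.0 kcal/mol for the barrier in electronic energy above the reactant at its lowest located minimum at ωB97M-V/def2-TZVP//B3LYP-D3(BJ)/def2-SVP in the gas phase was 5.8 kcal/mol too low.

B: That is the bare electronic energy. What comes next?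

A: Zero-point energy is the vibrational energy a molecule keeps even in its lowest state. Including it, the saddle point stands at a 45.0 kcal/mol barrier in electronic energy with zero-point energy above the reactant at its lowest located minimum at ωB97M-V/def2-TZVP//B3LYP-D3(BJ)/def2-SVP in the gas phase.

B: Enthalpy?

A: That kind of energy has a 45.0 kcal/mol barrier in enthalpy above the reactant at its lowest located minimum at ωB97M-V/def2-TZVP//B3LYP-D3(BJ)/def2-SVP in the gas phase.

B: And free energy?

A: The harmonic treatment gives a 45.6 kcal/mol barrier in free energy (harmonic, 1 atm) above the reactant at its lowest located minimum at ωB97M-V/def2-TZVP//B3LYP-D3(BJ)/def2-SVP in the gas phase. The other standard state gives a 45.6 kcal/mol barrier in free energy (harmonic, 1 M) above the reactant at its lowest located minimum at ωB97M-V/def2-TZVP//B3LYP-D3(BJ)/def2-SVP in the gas phase.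

B: What about the low modes?

A: Their treatment gives a 45.2 kcal/mol barrier in free energy (low modes after Grimme, 1 atm) above the reactant at its lowest located minimum at ωB97M-V/def2-TZVP//B3LYP-D3(BJ)/def2-SVP in the gas phase. With the other standard state, the saddle point stands at a 45.2 kcal/mol barrier in free energy (low modes after Grimme, 1 M) above the reactant at its lowest located minimum at ωB97M-V/def2-TZVP//B3LYP-D3(BJ)/def2-SVP in the gas phase.

B: Now keep the geometries and change the level.

A: On the geometries optimised at B3LYP-D3(BJ)/def2-SVP, the saddle point's and those of the minima on both sides, the barrier in electronic energy above the reactant at its lowest located minimum in the gas phase comes to 45.1 kcal/mol at B3LYP-D3(BJ)/def2-SVP, 51.3 kcal/mol at M06-2X/def2-TZVP, 46.1 kcal/mol at PBE0-D3(BJ)/def2-TZVP, 50.1 kcal/mol at ωB97X-D/def2-SVP and 49.8 kcal/mol at ωB97M-V/def2-TZVP.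

B: And against the level of the geometries?

A: In electronic energy in the gas phase, the change from B3LYP-D3(BJ)/def2-SVP to M06-2X/def2-TZVP//B3LYP-D3(BJ)/def2-SVP raises the barrier, counted from the reactant at its lowest located minimum, by 6.2 kcal/mol. In electronic energy in the gas phase, the change from B3LYP-D3(BJ)/def2-SVP to PBE0-D3(BJ)/def2-TZVP//B3LYP-D3(BJ)/def2-SVP moves the barrier, counted from the reactant at its lowest located minimum, by 1.0 kcal/mol, which counts as about the same. In electronic energy in the gas phase, the change from B3LYP-D3(BJ)/def2-SVP to ωB97X-D/def2-SVP//B3LYP-D3(BJ)/def2-SVP raises the barrier, counted from the reactant at its lowest located minimum, by 5.0 kcal/mol.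

B: Where does the step lead?

A: The path ends with a reaction energy of 9.2 kcal/mol in electronic energy between the minima at the two ends of the path at ωB97M-V/def2-TZVP//B3LYP-D3(BJ)/def2-SVP in the gas phase. The geometry level gives a reaction energy of 8.0 kcal/mol in electronic energy between the minima at the two ends of the path at B3LYP-D3(BJ)/def2-SVP in the gas phase. Separation gives a reaction energy of 16.2 kcal/mol in electronic energy between the separate, relaxed molecules of the two sides at ωB97M-V/def2-TZVP//B3LYP-D3(BJ)/def2-SVP in the gas phase. The blind forecast of 6.0 kcal/mol for the reaction energy in electronic energy between the separate, relaxed molecules of the two sides at ωB97M-V/def2-TZVP//B3LYP-D3(BJ)/def2-SVP in the gas phase was 10.2 kcal/mol too low.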